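`C[CH:5]1O[C:9]1(C)[NH:7][CH:4]=O`

Which groups sit on the reacting atoms? C5 and C9 each carry a methyl group, C9 also carries N7, and N7 carries the formyl group whose carbon is C4, in the reaction `C[CH:5]1O[C:9]1(C)[NH:7][CH:4]=O>>[H]/[N:7]=[C:9](/C)O[CH:5](C)[CH:4]=O`. The bonds that change in this step: a carbon-carbon bond forms, a carbon-carbon bond breaks, a carbon-nitrogen bond breaks and a carbon-nitrogen single bond becomes a double bond; the members of its class, steps that start from one molecule, drawn from two public data sets and recomputed here, share this pattern. For the class it counts which bonds change and which of them share an atom, nothing else in the molecule; no member has more than 10 non-hydrogen atoms.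

What is the reactant? It is an epoxide, a three-membered ring of one oxygen and the two carbons C5 and C9. C5 bears a hydrogen beside its methyl group. C9 bears no hydrogen: its four bonds go to the ring oxygen, to C5, to the methyl group and to N7. N7 is the nitrogen of a formamide and bears one hydrogen, and C4 bears a hydrogen and a double bond to oxygen.

Which bonds change? C9-C5 breaks, and the epoxide ring opens. N7-C4 breaks, and the formyl group leaves nitrogen. C5-C4 forms, and the formyl group is now bound to carbon. C9-N7 rises to a double bond.

What is the product? It is the open-chain imidate `[H]/[N:7]=[C:9](/C)O[CH:5](C)[CH:4]=O`. N7 bears its hydrogen and the double bond to C9, C9 bears the oxygen that links it to C5, and C5 bears the aldehyde group whose carbon is C4.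

What do the reacting atoms form at the saddle point? C4, C5, C9 and N7 form a ring of four atoms there.

Both barriers are electronic energies in the gas phase, counted from the minimum at the reactant end of the path, on geometries from B3LYP-D3(BJ)/def2-SVP. This step's barrier reads 77.7 kcal/mol at B3LYP-D3(BJ)/def2-SVP and 76.9 kcal/mol at ωB97M-V/def2-TZVP, a move by -0.8 kcal/mol. Eight of ten of the 162 steps of its class computed alike show a move between -2.4 kcal/mol and +4.5 kcal/mol, with a median of +2.0 kcal/mol: this step lies inside that span. The class's median move, +2.0 kcal/mol, is smaller than the allowance, so it is the allowance that counts; the barrier at ωB97M-V/def2-TZVP of a next step computed alike is estimated by its barrier at B3LYP-D3(BJ)/def2-SVP with the class's median added, give or take 4.4 kcal/mol: the sum lay that near in eight of ten or more of the steps counted. For this step the sum of 77.7 kcal/mol and the median is 79.7 kcal/mol; the barrier at ωB97M-V/def2-TZVP is 76.9 kcal/mol, 2.8 kcal/mol away, within the allowance; without the median the distance is 0.8 kcal/mol; here the barrier at B3LYP-D3(BJ)/def2-SVP taken as it is lies nearer than the sum. This step belongs to the 162 steps counted.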